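What sits on the reacting atoms in `[N-:7]=[N+:1]=[O:4].COCC[C:3]#[CH:9]>>COCC[c:3]1[n:7][n:1][o:4][cH:9]1`? C9 carries a hydrogen and C3 carries the methoxyethyl chain. N7 and O4 are the two end atoms of the other partner, with N1 between them. Which bonds have to appear? O4-C9 forms and N7-C3 forms. The product is a five-membered ring.

As drawn, from left to right, this step is a 1,3-dipolar cycloaddition of nitrous oxide to an alkyne.

What could be said of the climb from these structures alone? The forecaster reasoned that nitrous oxide was a sluggish partner. It argued that the frontier orbitals of that molecule lay far from those of the alkyne. It reasoned that the molecule had to bend at N1 to reach the cyclic transition state. The forecaster judged the ether oxygen of the chain too remote to help. The forecaster concluded that these costs would push the barrier up.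

What of the far side of the path? The forecaster reasoned that trading two pi bonds for two new sigma bonds would release energy. It thought that lone-pair repulsion in the new ring and the stability of nitrous oxide would cut that release.

A sceptic asks next what a barrier is counted in, and from where. The level is ωB97M-V/def2-TZVP//B3LYP-D3(BJ)/def2-SVP in the gas phase, the energies are given in electronic energy and a barrier is counted from the separated molecules, unless something else is named.

How high, then, is the saddle point? The calculation gives a barrier that comes to 29.9 kcal/mol in electronic energy above the separated molecules at ωB97M-V/def2-TZVP//B3LYP-D3(BJ)/def2-SVP in the gas phase. The blind forecast of 32.0 kcal/mol for the barrier in electronic energy above the separated molecules at ωB97M-V/def2-TZVP//B3LYP-D3(BJ)/def2-SVP in the gas phase proved 2.1 kcal/mol too high.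

Does that answer depend on the method applied to the structures? One set of structures, the saddle point and the minima on both sides as optimised at B3LYP-D3(BJ)/def2-SVP, gives a barrier in electronic energy above the separated molecules in the gas phase of 24.4 kcal/mol at B3LYP-D3(BJ)/def2-SVP, 26.5 kcal/mol at B3LYP/6-31G(d), 30.0 kcal/mol at ωB97X-D/6-311+G(d,p) and 29.9 kcal/mol at ωB97M-V/def2-TZVP. How far does each single-point method stand from the level of the geometries? With B3LYP-D3(BJ)/def2-SVP as the reference, B3LYP/6-31G(d)//B3LYP-D3(BJ)/def2-SVP gives a barrier, counted from the separated molecules, that is 2.1 kcal/mol higher, in electronic energy in the gas phase. Next, with B3LYP-D3(BJ)/def2-SVP as the reference, ωB97X-D/6-311+G(d,p)//B3LYP-D3(BJ)/def2-SVP gives a barrier, counted from the separated molecules, that is 5.6 kcal/mol higher, in electronic energy in the gas phase.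

And does a surrounding continuum change the answer? The barrier, counted from the separated molecules, rises by 1.3 kcal/mol on the way from the gas phase into a conductor-like polarizable continuum model of acetonitrile, at B3LYP-D3(BJ)/def2-SVP, in electronic energy. Then, the barrier, counted from the separated molecules, moves by 0.3 kcal/mol on the way from the gas phase into the SMD (solvation model based on density) continuum model of acetonitrile, at B3LYP-D3(BJ)/def2-SVP, in electronic energy: the two values count as about the same. For the other solvent, the barrier, counted from the separated molecules, moves by 0.8 kcal/mol on the way from the gas phase into a conductor-like polarizable continuum model of toluene, at B3LYP-D3(BJ)/def2-SVP, in electronic energy: the two values count as about the same. Beside it, the barrier, counted from the separated molecules, moves by 0.0 kcal/mol on the way from the gas phase into the SMD (solvation model based on density) continuum model of toluene, at B3LYP-D3(BJ)/def2-SVP, in electronic energy: the two values count as about the same.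

Where does the step lead?

The path ends at a reaction energy of -40.7 kcal/mol in electronic energy between the minima at the two ends of the path at ωB97M-V/def2-TZVP//B3LYP-D3(BJ)/def2-SVP in the gas phase.

The geometry's own level finds a reaction energy of -39.0 kcal/mol in electronic energy between the minima at the two ends of the path at B3LYP-D3(BJ)/def2-SVP in the gas phase.

The separated partners come to a reaction energy of -46.0 kcal/mol in electronic energy between the separate, relaxed molecules of the two sides at ωB97M-V/def2-TZVP//B3LYP-D3(BJ)/def2-SVP in the gas phase.

The blind forecast of -28.0 kcal/mol for the reaction energy in electronic energy between the separate, relaxed molecules of the two sides at ωB97M-V/def2-TZVP//B3LYP-D3(BJ)/def2-SVP in the gas phase proved 18.0 kcal/mol too high.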